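`C/[CH:7]=[CH:2]/[CH2:4][Si:5](F)(F)F`

The silicon atom Si5 carries three fluorines, and its fourth bond goes to the methylene carbon C4. C4 is joined to C2, and C2 is joined by a double bond to C7. C7 holds one hydrogen and a methyl group, C2 holds one hydrogen, and C4 holds two. The drawn molecule has no ring, and the chain of three carbons C4, C2 and C7 links the two reacting ends. The reaction as drawn is `C/[CH:7]=[CH:2]/[CH2:4][Si:5](F)(F)F>>C[C@H:7]([CH:2]=[CH2:4])[Si:5](F)(F)F`. The step drawn here, read from left to right, is a 1,3-silyl shift of an allylsilane. On the right-hand side Si5 stands on C7, which then bears a methyl group, a hydrogen, Si5 and C2, four different substituents, and C4 has become a terminal methylene carbon. Two bond changes at silicon are drawn: Si5-C4 breaks and Si5-C7 forms. Within the carbon chain, C4-C2 rises to a double bond and C2-C7 drops to a single bond. Si5 keeps its three fluorines and exchanges one carbon partner, C4, for another, C7. The methyl group stays on C7, C2 keeps its one hydrogen, and no hydrogen changes place. The drawn structures say which bonds change, and they leave open what the change costs and how far the bonds have come at the transition state.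

Barriers are counted from the minimum at the reactant end of the path; unless something else is named they are given in electronic energy, in the gas phase, at B3LYP-D3(BJ)/def2-SVP. By bond order is meant the Wiberg bond order in the IAO basis, by charge the IAO charge. How high is the barrier for this exchange of carbon partners at Si5? The calculation gives a barrier in electronic energy above the minimum at the reactant end of the path at B3LYP-D3(BJ)/def2-SVP in the gas phase that comes to 47.1 kcal/mol. Beside it stands a barrier in electronic energy above the minimum at the reactant end of the path at ωB97M-V/def2-TZVP//B3LYP-D3(BJ)/def2-SVP in the gas phase that comes to 47.2 kcal/mol. Where does the transition state lie? The transition state comes at 53% of the stretch of the path in which the bonds change. And how far have the bond changes come there? Judged by how far the bond changes have come at the transition state, 50% on average (under 40% early, over 60% late), the transition state is central; the per cent of the stretch says where it lies on the way, which is another measure. The path runs in one stage.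

The bonds to look at are the two at Si5: 51% into the stretch of the path in which the bonds change, the electronic energy at B3LYP-D3(BJ)/def2-SVP in the gas phase stands at 46.9 kcal/mol above the minimum at the reactant end of the path; Si5-C7 is 2.18 Å long (bond order 0.33), Si5-C4 is 2.13 Å long (0.40). Then the atoms to look at are again Si5, C7 and C4: 100% into that stretch the energy stands at 21.8 kcal/mol; Si5-C7 is 1.87 Å long (bond order 0.78), Si5-C4 is 2.72 Å long (0.07). At 100% of that stretch the path is not yet at its end: the energy there lies 18.1 kcal/mol above the minimum at the product end of the path. The step has a 3.7 kcal/mol reaction energy in electronic energy between the minima at the two ends of the path at B3LYP-D3(BJ)/def2-SVP in the gas phase.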